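`CC(C)(C)O[C:5]([C:1](=[OH+])[CH:9]=[CH2:2])=[CH2:8]`

One new bond has to be made in this step: C2-C8, between the two methylene ends of the cation `[CH2:2]=[CH:9][C:1](=[OH+])[C:5](=[CH2:8])OC(C)(C)C`. C2 is the end of the vinyl group on C1, the carbon that carries the protonated oxygen. C8 is the end of the alkene at C5, which also bears the tert-butoxy group. In the same step, C2-C9 drops to a single bond, and C5-C8 drops to a single bond as well, while C1-C5 rises to a double bond. The product `CC(C)(C)O[C:5]1=[C:1](O)[CH+:9][CH2:2][CH2:8]1` is drawn with a five-membered ring of C1, C9, C2, C8 and C5 and with a hydroxyl group on C1. The positive charge, drawn on the oxygen in the reactant, stands on C9 in the product.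

The saddle point and the minima on both sides were optimised at B3LYP-D3(BJ)/def2-SVP in gas phase. The two other levels here, PBE0-D3(BJ)/def2-SVP and ωB97X-D/def2-SVP, are single points on those geometries. How high is the barrier to this ring closure? How far does that figure differ from level to level while the structures stay as they are? And what energy separates the two sides of the step? For what comes, energies are given in electronic energy at B3LYP-D3(BJ)/def2-SVP in the gas phase, unless something else is named, and a barrier is counted from the reactant at its lowest located minimum.

The shifts come ahead of the barriers themselves. For the first of the two other levels, in electronic energy in the gas phase, the change from B3LYP-D3(BJ)/def2-SVP to PBE0-D3(BJ)/def2-SVP//B3LYP-D3(BJ)/def2-SVP lowers the barrier, counted from the reactant at its lowest located minimum, by 1.1 kcal/mol. For the second, in electronic energy in the gas phase, the change from B3LYP-D3(BJ)/def2-SVP to ωB97X-D/def2-SVP//B3LYP-D3(BJ)/def2-SVP raises the barrier, counted from the reactant at its lowest located minimum, by 1.2 kcal/mol.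

Now the barriers, in the same order. Closing C2-C8 takes a 19.8 kcal/mol barrier in electronic energy above the reactant at its lowest located minimum at B3LYP-D3(BJ)/def2-SVP in the gas phase. The first single point on these structures returns an 18.7 kcal/mol barrier in electronic energy above the reactant at its lowest located minimum at PBE0-D3(BJ)/def2-SVP//B3LYP-D3(BJ)/def2-SVP in the gas phase. The remaining single point yields a 21.0 kcal/mol barrier in electronic energy above the reactant at its lowest located minimum at ωB97X-D/def2-SVP//B3LYP-D3(BJ)/def2-SVP in the gas phase.

Now the energy between the two sides, from `C=CC(=[OH+])C(=C)OC(C)(C)C` to `CC(C)(C)OC1=C(O)[CH+]CC1`. For the ring closure the calculation arrives at a reaction energy in electronic energy between the separate, relaxed molecules of the two sides at B3LYP-D3(BJ)/def2-SVP in the gas phase that comes to -20.8 kcal/mol. The first single point on the two minima returns a reaction energy in electronic energy between the separate, relaxed molecules of the two sides at PBE0-D3(BJ)/def2-SVP//B3LYP-D3(BJ)/def2-SVP in the gas phase that comes to -26.7 kcal/mol. The remaining single point yields a reaction energy in electronic energy between the separate, relaxed molecules of the two sides at ωB97X-D/def2-SVP//B3LYP-D3(BJ)/def2-SVP in the gas phase that comes to -25.5 kcal/mol.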